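`C[CH2:9][OH:3].C1COC([C:7](C2CC2)=[O:5])O1`

Can you walk me along this reaction, from the alcohol to the carbonyl group, and tell me how high it climbs?

Two bonds have to form, H9-C7 and H3-O5, and two have to break, H9-C9 and O3-H3, in the reaction drawn as `C[CH2:9][OH:3].C1COC([C:7](C2CC2)=[O:5])O1>>C[CH:9]=[O:3].C1COC([C@H:7](C2CC2)[OH:5])O1`. The step drawn here, read from left to right, is an uncatalysed transfer of two hydrogens from an alcohol to a carbonyl group.

Read the left side of the drawing atom by atom. The alcohol `C[CH2:9][OH:3]` carries H9 on C9 and H3 on O3, and C9 and O3 are bonded to each other. The carbonyl compound `C1COC([C:7](C2CC2)=[O:5])O1` has C7 joined to O5, and these two atoms take up the hydrogens: H9 goes to C7 and H3 goes to O5. On the right side, C9 and O3 form the carbonyl group of `C[CH:9]=[O:3]`, and C7 bears the former H9 and O5 bears the former H3 in `[OH:5][C@@H:7](C1CC1)C1OCCO1`. So C9-O3 rises to a double bond and C7-O5 drops to a single bond. The second molecule also carries a three-membered carbon ring and a five-membered ring with two oxygens. Both rings stand unchanged on the right side of the drawing.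

What we want from the calculation is where the transition state lies, how high it stands and how far the four bonds have moved there. Before any number, two conventions. Unless something else is named, an energy here is an electronic energy at B3LYP-D3(BJ)/def2-SVP in the gas phase and a barrier is counted from the complex of the two partners. Bond orders are Wiberg bond orders in the IAO basis and charges are IAO charges.

Follow the two moving hydrogens, H9 on its way from C9 to C7 and H3 on its way from O3 to O5: 25% into the stretch of the path in which the bonds change, the electronic energy at B3LYP-D3(BJ)/def2-SVP in the gas phase stands at 17.7 kcal/mol above the complex of the two partners; H9-C7 is 1.70 Å long (bond order 0.10), H3-O5 is 1.51 Å long (0.15), H9-C9 is 1.12 Å long (0.83), O3-H3 is 0.98 Å long (0.72).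

Where does the transition state lie? The transition state comes at 50% of the stretch of the path in which the bonds change.

And how high does it stand? The calculation gives a barrier that comes to 31.3 kcal/mol above the complex of the two partners, in electronic energy at B3LYP-D3(BJ)/def2-SVP in the gas phase. Beside it stands a barrier that comes to 35.1 kcal/mol above the complex of the two partners, in electronic energy at ωB97M-V/def2-TZVP//B3LYP-D3(BJ)/def2-SVP in the gas phase.

How far have the four bonds moved at that point, measured in bond order? At the transition state the four forming and breaking bonds stand, on average, at 52% of their change in bond order; under 40% counts as early and over 60% as late, so it is central; the per cent of the stretch measures something else, the place on the way. Along the path the bonds change in one stage.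

Now keep your eye on C7 and O5, the atoms that receive H9 and H3: 73% into the stretch of the path in which the bonds change, the electronic energy at B3LYP-D3(BJ)/def2-SVP in the gas phase stands at 21.1 kcal/mol above the complex of the two partners; H9-C7 is 1.12 Å long (bond order 0.78), H3-O5 is 0.99 Å long (0.72), H9-C9 is 1.64 Å long (0.13), O3-H3 is 1.51 Å long (0.15).

From the point at 73% of that stretch the energy has 16.6 kcal/mol yet to fall to the minimum at the product end of the path. The whole path has a reaction energy of 4.5 kcal/mol between the minima at the two ends of the path, in electronic energy at B3LYP-D3(BJ)/def2-SVP in the gas phase.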